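Student: How do I think through this step from the drawing alone: `c1n(Cc2ccc(cc2)F)c2c(n1)c(-c1ccco1)nc[n:6]2.C=C[CH2:9][Br:3]>>Fc1ccc(cc1)Cn1cnc2c(nc[n+:6]([CH2:9]C=C)c21)-c1occc1.[Br-:3]`?

Tutor: At the saddle point, how long are the bond forming at C9 and the bond breaking at C9? Let us work toward that from the structures. On the left, C9 is a methylene carbon with two hydrogens, Br3 and an alkene carbon as its neighbours, and N6 is a neutral ring nitrogen with no substituent. On the right, N6 carries the allyl group and a formal positive charge, and bromide stands apart as an anion. So one bond forms, N6-C9, and one bond breaks, C9-Br3.

In kind, the step is a halide displacement at carbon by the ring nitrogen of a pyridine-type ring.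

Now look at what surrounds the reacting atoms. N6 has two ring neighbours: a carbon with one hydrogen, which lies between N6 and a second ring nitrogen, and a fusion carbon shared by the two rings. That fusion carbon is bonded to the nitrogen carrying the fluorobenzyl group. The furan ring stands on the carbon across the ring from N6.

The drawing leaves several things open, so take them one at a time. Two computed geometries give us reference values for the changing bonds. The allyl bromide shows C9-Br3 at 1.96 Å at the path's reactant end. The product shows an N6-C9 distance of 1.48 Å at the product end.

Do N6, C9 and Br3 lie on a line at the transition state, and how long are the two bonds there? The optimised structure has 1.94 Å for N6-C9 and 2.58 Å for C9-Br3 at the saddle point, with an angle N6-C9-Br3 of 168° at the transition state.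

Bond orders come next; here GFN2-xTB gave both the charges and the Wiberg bond orders. The saddle point has an N6-C9 bond order of 0.37 in the transition state and a C9-Br3 bond order of 0.43.

Which partner gives electrons? The substrate has given up charge at the transition state, and the allyl bromide has taken up charge at the transition state.

Last, what is the barrier? For the energy, energies are gas-phase electronic energy, counted from the isolated molecules, save where noted. Both energies and geometries were computed with OrbMol v2 (a neural network potential). The step comes out with a barrier of 27.8 kcal/mol. The path was traced from one starting conformer. The potential was fitted to ωB97M-V in def2-TZVPD.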